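In `C[C:5](=[O:7])/[CH:6]=[C:2](/c1ccccc1Cl)[CH3:1]>>C/[C:5]([OH:7])=[CH:6]/[C:2](c1ccccc1Cl)=[CH2:1]`, H1-O7 forms. H1-C1 breaks. The step drawn here, read from left to right, is a [1,5] sigmatropic shift of hydrogen from a methyl group, cis to the carbonyl group, to the oxygen of an enone or enal, giving a dienol. The reactant is an enone: C5 carries O7 as its carbonyl oxygen and a methyl group of its own, and it is joined to C6, which holds one hydrogen and is double-bonded to C2. C2 bears a phenyl ring with a chlorine on the ring carbon ortho to the point of attachment, and it also bears C1, the methyl carbon that gives up H1. H1 passes from C1 to O7 across the chain of C1, C2, C6, C5 and O7. C1-C2 rises to a double bond, leaving C1 as a methylene end with two hydrogens. C2-C6 drops to a single bond. C6-C5 rises to a double bond. C5-O7 drops to a single bond, and O7, now bearing the former H1, is the hydroxyl oxygen of the dienol. In the dienol, C5 holds O7 and its methyl group, and C2 holds the chlorinated ring between C1 and C6. Both molecules are neutral, with no formal charge on any atom. The barriers told here are electronic energies, all at B3LYP-D3(BJ)/def2-SVP; nothing was optimised in a solvent model: the gas-phase geometries are kept, and the energy in such a model is computed on them as they are; barriers are heights above the reactant at its lowest located minimum. This step's barrier is 26.4 kcal/mol in the gas phase and 27.8 kcal/mol in a conductor-like polarizable continuum model of acetonitrile: the change of medium shifts the barrier by +1.4 kcal/mol. In the class as counted, 169 steps, the same change of medium shifts the barrier by +1.1 kcal/mol in the median, and by +0.7 kcal/mol to +1.5 kcal/mol in eight of ten; this step, itself counted, lies within that span. With a further step of the class in view, its barrier in the gas phase plus 1.1 kcal/mol stands for the one in the conductor-like model of acetonitrile; the margin on that is 0.4 kcal/mol (so far does the span reach from its median); the margin takes up the spread of the shift: how near a continuum model comes to a real solvent is another matter. Carried out on this step, the rule gives 26.4 kcal/mol plus 1.1 kcal/mol, that is 27.5 kcal/mol, while the conductor-like model of acetonitrile gives 27.8 kcal/mol; the two lie 0.3 kcal/mol apart, inside the margin; without the 1.1 kcal/mol of the rule the gap is 1.4 kcal/mol.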